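The alkene `CC/[CH:2]=[CH:9]/C` carries an ethyl group on C2 and a methyl group on C9, and each of these two carbons also bears one hydrogen. The other partner, `[N-:4]=[N+:5]=[O:6]`, is a chain of three atoms, N4, N5 and O6, with no substituent on it. The step as drawn is `[N-:4]=[N+:5]=[O:6].CC/[CH:2]=[CH:9]/C>>CC[C@@H:2]1[N:4]=[N:5][O:6][C@H:9]1C`. As drawn, from left to right, this step is a 1,3-dipolar cycloaddition of nitrous oxide to an alkene.

Which bonds change? Two bonds form, N4-C2 and O6-C9, and they close a ring of five atoms that holds C2, N4, N5, O6 and C9. C9-C2 drops to a single bond, and O6-N5 drops to a single bond.

What should this cost? The forecaster reasoned that the linear nitrous oxide would have to bend toward the ring geometry at a real cost in energy. It expected the two alkyl groups to help a little by raising the alkene's donor orbital. The forecaster judged that substitution at both carbons would still put the barrier somewhat above that of a terminal alkene.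

And the energy of the whole step? The forecaster reasoned that trading two pi bonds for two sigma bonds should release energy. It thought that the weak nitrogen-oxygen single bond in the ring would give part of that back, and it concluded that the adduct would be only moderately more stable than the separated partners.

How high is the saddle point? The level is ωB97M-V/def2-TZVP//B3LYP-D3(BJ)/def2-SVP in the gas phase, the energies are given in electronic energy and a barrier is counted from the separated molecules, unless something else is named. The calculation finds a barrier that comes to 28.1 kcal/mol in electronic energy above the separated molecules at ωB97M-V/def2-TZVP//B3LYP-D3(BJ)/def2-SVP in the gas phase. The blind forecast of 30.0 kcal/mol for the barrier in electronic energy above the separated molecules at ωB97M-V/def2-TZVP//B3LYP-D3(BJ)/def2-SVP in the gas phase turned out 1.9 kcal/mol too high, which counts as a hit.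

What becomes of that number in the other kinds of energy? With zero-point energy counted, the saddle point has a barrier that comes to 29.2 kcal/mol in electronic energy with zero-point energy above the separated molecules at ωB97M-V/def2-TZVP//B3LYP-D3(BJ)/def2-SVP in the gas phase. The next quantity is the heat taken up on reaching the saddle point at constant pressure, with thermal motion and the pressure-volume work counted in. For this step the enthalpy comes out as a barrier that comes to 28.3 kcal/mol in enthalpy above the separated molecules at ωB97M-V/def2-TZVP//B3LYP-D3(BJ)/def2-SVP in the gas phase. The harmonic treatment of free energy brings a barrier that comes to 40.0 kcal/mol in free energy (harmonic, 1 atm) above the separated molecules at ωB97M-V/def2-TZVP//B3LYP-D3(BJ)/def2-SVP in the gas phase. The low modes after Grimme give a barrier that comes to 40.2 kcal/mol in free energy (low modes after Grimme, 1 atm) above the separated molecules at ωB97M-V/def2-TZVP//B3LYP-D3(BJ)/def2-SVP in the gas phase. The standard state is the remaining choice. The harmonic treatment at the other standard state has a barrier that comes to 38.1 kcal/mol in free energy (harmonic, 1 M) above the separated molecules at ωB97M-V/def2-TZVP//B3LYP-D3(BJ)/def2-SVP in the gas phase. The low-mode treatment at that state has a barrier that comes to 38.3 kcal/mol in free energy (low modes after Grimme, 1 M) above the separated molecules at ωB97M-V/def2-TZVP//B3LYP-D3(BJ)/def2-SVP in the gas phase.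

Where does the step lead? The step has a -14.5 kcal/mol reaction energy in electronic energy between the separate, relaxed molecules of the two sides at ωB97M-V/def2-TZVP//B3LYP-D3(BJ)/def2-SVP in the gas phase. The blind forecast of -20.0 kcal/mol for the reaction energy in electronic energy between the separate, relaxed molecules of the two sides at ωB97M-V/def2-TZVP//B3LYP-D3(BJ)/def2-SVP in the gas phase turned out 5.5 kcal/mol too low. The path has a -11.9 kcal/mol reaction energy in electronic energy between the minima at the two ends of the path at ωB97M-V/def2-TZVP//B3LYP-D3(BJ)/def2-SVP in the gas phase. The same minima show a -5.8 kcal/mol reaction energy in electronic energy between the minima at the two ends of the path at B3LYP-D3(BJ)/def2-SVP in the gas phase.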